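`N[C:7](=[C:4](O)O)[CH2:2][CH:5]=O`

Start with the ring of four atoms in which the bonds change at the saddle point, C2, C5, C4 and C7, and take the reaction as drawn: `N[C:7](=[C:4](O)O)[CH2:2][CH:5]=O>>N[C:7]([C:4](O)(O)[CH:5]=O)=[CH2:2]`. A carbon-carbon bond forms, a carbon-carbon bond breaks, a carbon-carbon single bond becomes a double bond and a carbon-carbon double bond becomes a single bond: this step and the other members of its class, steps that start from one molecule, taken from two public data sets and computed anew, share this pattern of bonds. For the class it counts which bonds change and which of them share an atom, nothing else in the molecule; no member has more than 10 non-hydrogen atoms. What is the starting molecule? You have an open chain of four carbons, read as C5, C2, C7, C4. C5 is an aldehyde carbon, with its doubly bonded oxygen and one hydrogen, and it is joined to C2, a methylene carbon. C2 is joined to C7, which bears the amino group, and C7 is double-bonded to C4, which carries two hydroxyl groups. Which bonds change? C2-C5 breaks and C4-C5 forms. Both of these bonds belong to C5, so the aldehyde carbon has C2 as its carbon neighbour on the left of the arrow and C4 on the right. C2-C7 rises to a double bond, and C4-C7 drops to a single bond. What is new in the product? The chain is now read as C2, C7, C4, C5. C2 is a methylene end, double-bonded to C7, and C7 bears the amino group and a single bond to C4. C4 now bears two hydroxyl groups, C7 and the aldehyde carbon C5. In this class one molecule passes through the saddle point; level, geometries and harmonic frequencies: B3LYP-D3(BJ)/def2-SVP, gas phase; both barriers count from the minimum at the reactant end of the path. The energy that vibrations keep at absolute zero, the zero-point energy, differs between starting point and saddle point: that difference is added to the electronic barrier. For this step the calculation gives 38.8 kcal/mol in electronic energy and 37.7 kcal/mol with zero-point energy: its correction is -1.1 kcal/mol. The class is counted over 812 steps: their median correction is -2.6 kcal/mol, and four in five of them fall between -3.5 kcal/mol and -1.4 kcal/mol; the step told here lies over that range. An estimate for a further step of the class: its electronic barrier with 2.6 kcal/mol taken off, give or take 1.2 kcal/mol; at least four counted steps in five bear that out. Tried on this step: 38.8 kcal/mol with 2.6 kcal/mol taken off comes to 36.2 kcal/mol; the calculation gives 37.7 kcal/mol: 1.5 kcal/mol off, outside the margin.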